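`O=[N+]([O-])/[CH:8]=[CH:3]/[CH:6]=[CH2:5].CN(C)C(=O)C[CH:1]=[O:7]`

What can be trusted before any calculation is the drawing. Both reactions start from the same partner, `O=[N+]([O-])/[CH:8]=[CH:3]/[CH:6]=[CH2:5]`, where C8 carries the nitro group and C5 is the methylene end. The other partner is an aldehyde, with C1 as its carbonyl carbon and O7 as its oxygen: `CN(C)C(=O)C[CH:1]=[O:7]` in the dimethylcarbamoyl member and `Fc1ccc(C[CH:1]=[O:7])cc1` in the 4-fluorophenyl member. The reaction as drawn for the dimethylcarbamoyl member is `O=[N+]([O-])/[CH:8]=[CH:3]/[CH:6]=[CH2:5].CN(C)C(=O)C[CH:1]=[O:7]>>CN(C)C(=O)C[C@H:1]1[CH2:5][CH:6]=[CH:3][C@H:8]([N+](=O)[O-])[O:7]1`. C5-C1 forms and C8-O7 forms, closing a ring that holds one oxygen. C6-C3 rises to a double bond, C5-C6 and C3-C8 drop to a single bond, and C1-O7 drops to a single bond.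

What exactly has been changed? The methylene carbon joined to C1 carries the dimethylcarbamoyl group in one member and the 4-fluorophenyl group in the other. That carbon forms no new bond, so the change sits next to a reacting atom.

What should such a change do? The forecaster reasoned that the amide carbonyl would draw density away from C1 and O7. The forecaster argued that C1 would then be less able to carry positive charge during the approach of O7 to C8. The forecaster judged the 4-fluorophenyl group to be close to neutral. The forecaster concluded that the 4-fluorophenyl member would have the lower barrier, and it guessed the size of the gap.

Energies are given in electronic energy at ωB97M-V/def2-TZVP//B3LYP-D3(BJ)/def2-SVP in the gas phase and a barrier is counted from the separated molecules, unless something else is named. The blind forecast that the 4-fluorophenyl member would have the lower barrier does not hold: the barrier in electronic energy above the separated molecules at ωB97M-V/def2-TZVP//B3LYP-D3(BJ)/def2-SVP in the gas phase for the 4-fluorophenyl member, 26.2 kcal/mol, is higher than that for the dimethylcarbamoyl member, 23.2 kcal/mol. On the size of the gap, the blind forecast of 2.0 kcal/mol for the gap by which the 4-fluorophenyl member would lie below the other, both barriers taken in electronic energy above the separated molecules at ωB97M-V/def2-TZVP//B3LYP-D3(BJ)/def2-SVP in the gas phase, came out 5.0 kcal/mol too large. The barrier in electronic energy above the separated molecules at ωB97M-V/def2-TZVP//B3LYP-D3(BJ)/def2-SVP in the gas phase of the 4-fluorophenyl member lies 3.0 kcal/mol above that of the dimethylcarbamoyl member.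

Does a number like that leave a mark on the structures? That has to be looked at one bond at a time, and the measure needs fixing beforehand: the bond orders are of Wiberg's kind, in the IAO basis, at B3LYP-D3(BJ)/def2-SVP. How long is C5-C1, the bond at the changed end, in each member? How long is C8-O7, the bond at the nitro end? How far have the two forming bonds come, and how evenly? The two members are about the same in the C5-C1 distance, the C8-O7 distance, the mean share of their change in bond order that the two forming bonds have made and the synchronicity, all at the transition state.

Where on the path does the saddle point stand? The transition state is central in both members.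

And where does the step end? The reaction energy in electronic energy between the separate, relaxed molecules of the two sides at ωB97M-V/def2-TZVP//B3LYP-D3(BJ)/def2-SVP in the gas phase for the dimethylcarbamoyl member, -33.3 kcal/mol, and that for the 4-fluorophenyl member, -32.6 kcal/mol, are about the same.

One more question concerns the energies themselves: what do the barriers come to at the level of the geometry? The barrier in electronic energy above the separated molecules at B3LYP-D3(BJ)/def2-SVP in the gas phase for the 4-fluorophenyl member, 20.0 kcal/mol, is higher than that for the dimethylcarbamoyl member, 16.2 kcal/mol.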